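`C[C:10]([CH3:6])=[C:1](C)[CH-:2][N+:8]#[C:7]C1CC1>>C[C:10](=[CH2:6])/[C:1](C)=[CH:2]\[N:8]=[CH:7]\C1CC1`

`C[C:10]([CH3:6])=[C:1](C)[CH-:2][N+:8]#[C:7]C#N>>C[C:10](=[CH2:6])/[C:1](C)=[CH:2]\[N:8]=[CH:7]\C#N`

Read from left to right, both reactions drawn here are of one class: each is a [1,6] shift of hydrogen from a methyl group, cis to the dipole on the far carbon of the vinyl group, to the nitrile carbon of a C-vinyl nitrile ylide, giving a 2-azatriene.

Both reactions start from the same carbon chain and change it at the same atoms. C10 carries two methyl groups, one of them C6, and is double-bonded to C1. C1 carries a methyl group of its own and is joined to C2, the carbon with the formal minus charge. C2 is bonded to N8, which has the formal plus charge and a triple bond to C7. In the cyclopropyl member and in the cyano member alike, H6-C6 breaks and H6-C7 forms. C6-C10 rises to a double bond, C10-C1 drops to a single bond, C1-C2 rises to a double bond, and the nitrogen-carbon triple bond becomes a double bond. The one group that differs stands directly on C7, an atom that gains a bond. In the cyclopropyl member it is a three-membered carbon ring, joined through one ring carbon. In the cyano member it is a carbon triple-bonded to a nitrogen. Each product is a neutral open chain with a methylene end at C6, and its C7 carries the former H6 beside the changed group.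

Both kinds of energy rest on the geometries computed at B3LYP-D3(BJ)/def2-SVP, and the harmonic frequencies are computed there too; the zero of both barriers is the reactant at its lowest located minimum; no lower barrier is named where the two lie within 1.0 kcal/mol; the numbers compared are barriers at B3LYP-D3(BJ)/def2-SVP in the gas phase; for the free energies every molecule counts as an ideal gas at 1 atm and 298.15 K.

The barriers in electronic energy are 11.7 kcal/mol for the cyclopropyl member and 13.9 kcal/mol for the cyano member: the cyclopropyl member has the lower barrier, by 2.2 kcal/mol.

In free energy the barrier is 11.5 kcal/mol for the cyclopropyl member and 13.5 kcal/mol for the cyano member; the gap is 2.0 kcal/mol, and the lower barrier is the cyclopropyl member's.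

The change from electronic energy to free energy moves the cyclopropyl member's barrier by -0.2 kcal/mol and the cyano member's by -0.4 kcal/mol; taken as the cyano member's barrier less the cyclopropyl member's, the gap is +2.2 kcal/mol in electronic energy and +2.0 kcal/mol in free energy, a move of 0.2 kcal/mol.

Among 162 counted pairs that 148 reactions of the class form, by size, the median move is 0.7 kcal/mol for a barrier and 0.4 kcal/mol for a gap, and eight gaps of ten move by 0.8 kcal/mol or less; of the 55 pairs whose gap is called in electronic energy, the order in free energy is the same in 45, the reverse in none and too close to call in 10; this pair is one of those counted.

Where a further pair of the class comes in, the estimate of the gap in free energy is the gap in electronic energy, to within 0.8 kcal/mol in eight cases of ten; against a gap's 0.4 kcal/mol, a barrier's own median move is 0.7 kcal/mol: more, but not twice as much; what is counted is what the change of the kind of energy does to a pair's gap, not the error of the harmonic treatment.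

With 0.2 kcal/mol, the move of this pair's gap lies within the allowance of 0.8 kcal/mol; the pair's order holds: the cyclopropyl member has the lower barrier in electronic energy and in free energy.

How often such an estimate holds was counted on some computed cases of the class; for further cases it may hold less often.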